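What can be claimed before any energy is known? Only what the drawing holds: `CC(=O)OC[C:3]1([C:6](=O)[N:2]=[N+:1]=[N-:9])CC1>>CC(=O)OC[C:3]1([N:2]=[C:6]=O)CC1.[N:1]#[N:9]`. C3 is a member of a three-membered ring; it carries a methylene that leads to the ester group, and it carries C6, the carbonyl carbon. C6 bears the azide chain N2, N1, N9. The step drawn here, read from left to right, is a Curtius rearrangement. Across the arrow C3-N2 forms, while C3-C6 and N2-N1 break. C6-N2 rises to a double bond, and N1 and N9 leave as `N#N`, beside the other product `CC(=O)OCC1(N=C=O)CC1`.

The structures leave two things open. How high is the saddle point of this step, and how far does that figure differ from level to level? The saddle point and the minima on both sides were optimised at B3LYP-D3(BJ)/def2-SVP in the gas phase. Every other level here is a single point on those structures.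

Energies are given in electronic energy at B3LYP-D3(BJ)/def2-SVP in the gas phase, unless something else is named, and a barrier is counted from the reactant at its lowest located minimum. For this step the calculation finds a barrier of 38.7 kcal/mol in electronic energy above the reactant at its lowest located minimum at B3LYP-D3(BJ)/def2-SVP in the gas phase. And where do the two sides of the arrow stand? The step carries a reaction energy of -42.5 kcal/mol in electronic energy between the separate, relaxed molecules of the two sides at B3LYP-D3(BJ)/def2-SVP in the gas phase.

What becomes of those two figures at another level? Take PBE0-D3(BJ)/def2-TZVP. It gives a barrier of 39.1 kcal/mol in electronic energy above the reactant at its lowest located minimum at PBE0-D3(BJ)/def2-TZVP//B3LYP-D3(BJ)/def2-SVP in the gas phase, and for the whole step a reaction energy of -41.8 kcal/mol in electronic energy between the separate, relaxed molecules of the two sides at PBE0-D3(BJ)/def2-TZVP//B3LYP-D3(BJ)/def2-SVP in the gas phase. Set against B3LYP-D3(BJ)/def2-SVP, PBE0-D3(BJ)/def2-TZVP//B3LYP-D3(BJ)/def2-SVP moves the barrier, counted from the reactant at its lowest located minimum, by 0.3 kcal/mol, which counts as about the same, both in electronic energy in the gas phase.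

One further level is no proof of anything, so the question goes on: what does M06-2X/def2-TZVP make of the step? Here the calculation has a barrier of 35.2 kcal/mol in electronic energy above the reactant at its lowest located minimum at M06-2X/def2-TZVP//B3LYP-D3(BJ)/def2-SVP in the gas phase, and for the step a reaction energy of -50.7 kcal/mol in electronic energy between the separate, relaxed molecules of the two sides at M06-2X/def2-TZVP//B3LYP-D3(BJ)/def2-SVP in the gas phase. Set against B3LYP-D3(BJ)/def2-SVP, M06-2X/def2-TZVP//B3LYP-D3(BJ)/def2-SVP lowers the barrier, counted from the reactant at its lowest located minimum, by 3.6 kcal/mol, both in electronic energy in the gas phase.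

And ωB97M-V/def2-TZVP, with the basis set of the two before it? The saddle point now carries a barrier of 31.2 kcal/mol in electronic energy above the reactant at its lowest located minimum at ωB97M-V/def2-TZVP//B3LYP-D3(BJ)/def2-SVP in the gas phase, and the step a reaction energy of -51.5 kcal/mol in electronic energy between the separate, relaxed molecules of the two sides at ωB97M-V/def2-TZVP//B3LYP-D3(BJ)/def2-SVP in the gas phase. Set against B3LYP-D3(BJ)/def2-SVP, ωB97M-V/def2-TZVP//B3LYP-D3(BJ)/def2-SVP lowers the barrier, counted from the reactant at its lowest located minimum, by 7.5 kcal/mol, both in electronic energy in the gas phase.

One question is left, for a level with another basis set in its name. The saddle point comes with a barrier of 35.3 kcal/mol in electronic energy above the reactant at its lowest located minimum at ωB97X-D/6-311+G(d,p)//B3LYP-D3(BJ)/def2-SVP in the gas phase, and the step with a reaction energy of -49.4 kcal/mol in electronic energy between the separate, relaxed molecules of the two sides at ωB97X-D/6-311+G(d,p)//B3LYP-D3(BJ)/def2-SVP in the gas phase. Set against B3LYP-D3(BJ)/def2-SVP, ωB97X-D/6-311+G(d,p)//B3LYP-D3(BJ)/def2-SVP lowers the barrier, counted from the reactant at its lowest located minimum, by 3.4 kcal/mol, both in electronic energy in the gas phase.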